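Let us begin at the reactant end of the path, with the structures on the board: `N#Cc1cccc(/[CH:6]=[CH:7]/[CH2:1][SiH3:5])c1>>N#Cc1cccc([C@@H:6]([CH:7]=[CH2:1])[SiH3:5])c1`. As drawn, from left to right, this step is a 1,3-silyl shift of an allylsilane.

On the left we have a benzene ring with a cyano group and, meta to it, a chain of three carbons. C6 is bonded to the ring, C6 is double-bonded to C7, C7 is joined by a single bond to C1, and C1 carries the silyl group through Si5. On the right, Si5 is bonded to C6, which is now a stereocentre bearing the ring, and C7 and C1 make up a vinyl group with C1 as its methylene end.

Now let us read across the arrow, atom by atom. One bond forms and one breaks: Si5-C6 forms and Si5-C1 breaks. In the chain, C7-C6 drops to a single bond and C1-C7 rises to a double bond. Silicon keeps its three hydrogens, C6 and C7 keep one hydrogen each, C1 keeps two, and the ring and the cyano group carry the same bonds on both sides. So the silyl group crosses from one end of the three-carbon chain to the other, and everything we want to know concerns that crossing.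

We need two conventions on the board. For the energies, barriers are counted from the minimum at the reactant end of the path; unless something else is named they are given in electronic energy, in the gas phase, at B3LYP-D3(BJ)/def2-SVP. For the bonds, by bond order is meant the Wiberg bond order in the IAO basis.

Si5 is the atom to watch, with its old partner C1 and its new partner C6. At 1% of the stretch of the path in which the bonds change the electronic energy at B3LYP-D3(BJ)/def2-SVP in the gas phase is 19.1 kcal/mol above the minimum at the reactant end of the path, with Si5-C6 at 2.78 Å (bond order 0.04), Si5-C1 at 1.94 Å (0.82).

Where does the transition state lie? The transition state lies at 53% of the stretch of the path in which the bonds change.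

And how far have the bond changes come there? Judged by how far the bond changes have come at the transition state, 53% on average (under 40% early, over 60% late), the transition state is central; the per cent of the stretch says where it lies on the way, which is another measure.

How high is this transition state? The calculation finds a barrier in electronic energy above the minimum at the reactant end of the path at B3LYP-D3(BJ)/def2-SVP in the gas phase that comes to 47.6 kcal/mol. Beside it we write a barrier in electronic energy above the minimum at the reactant end of the path at ωB97M-V/def2-TZVP//B3LYP-D3(BJ)/def2-SVP in the gas phase that comes to 46.9 kcal/mol.

Do Si5-C1 and Si5-C6 change together or one after the other? Along the path Si5-C1 changes before Si5-C6.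

The path has a single stage.

Let us return to Si5, with C6 and C1 on either side of it. At 75% of the stretch of the path in which the bonds change the electronic energy at B3LYP-D3(BJ)/def2-SVP in the gas phase is 39.4 kcal/mol above the minimum at the reactant end of the path, with Si5-C6 at 2.13 Å (bond order 0.57), Si5-C1 at 2.62 Å (0.07). At 75% of that stretch the path is not yet at its end: the energy there lies 33.0 kcal/mol above the minimum at the product end of the path. For the step as a whole we write down a reaction energy in electronic energy between the minima at the two ends of the path at B3LYP-D3(BJ)/def2-SVP in the gas phase that comes to 6.4 kcal/mol.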